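The forecaster pictured a single molecule falling apart into three around a ring of six reacting atoms. The reactant is `[H]/N=[C:4](\[C:8](C)=O)[CH2:6][O:7][CH3:5]`. Read off the drawing, C4 is the imine carbon; it carries the acetyl carbon C8 on one side and the methylene carbon C6 on the other. C6 is bonded to the ether oxygen O7, and O7 carries the methyl carbon C5, one of whose hydrogens is H5. The products are `[CH2:6]=[C:4]=N`, `[CH2:5]=[O:7]` and `C[CH:8]=O`. Setting the two drawings side by side, C8-H5 forms, C5-H5 breaks, C6-O7 breaks and C8-C4 breaks. C5-O7 rises to a double bond, and C6-C4 rises to a double bond.

The forecaster reasoned that three bonds would have to loosen at once in a neutral, closed-shell molecule, and that this should cost a great deal of energy. It reasoned further that an acyl carbon should be a poor place to receive a hydrogen. The forecaster thought that the imine nitrogen and the ether oxygen would give some help to the cleavage, but that no group in the molecule would push strongly. From this it expected a demanding climb. The forecaster judged that the two sides should differ only slightly in energy, so that the transition state should be central. In such a structure the bond from the methyl carbon to the moving hydrogen was expected to be clearly stretched but still present. The bond from the methylene carbon to the ether oxygen was expected to be stretched a good deal further from its normal value.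

Now to the geometry at the saddle point. The calculation gives C8-H5 at 1.30 Å and C5-H5 at 1.34 Å and C6-O7 at 2.05 Å and C8-C4 at 2.06 Å at the transition state. For the hydrogen held between its two carbons, C5-H5 at the transition state, 1.34 Å, is longer than C8-H5, 1.30 Å.

Lengths alone do not tell how much bonding remains, and for that a convention is needed: bond orders are Wiberg bond orders in the IAO basis and charges are IAO charges, at B3LYP-D3(BJ)/def2-SVP on the data set's geometries. On the hydrogen transfer, C8-H5 stands at 53% of its change in bond order at the transition state, and C5-H5 stands at 54% of its change in bond order. On the two bonds between heavy atoms, C6-O7 stands at 61% of its change in bond order, and C8-C4 stands at 60% of its change in bond order. For what is left of these two, the bond order of C6-O7 at the transition state, 0.38, and that of C8-C4, 0.38, are about the same. The two bonds that end as double bonds appear in the calculation as C5-O7 with a bond order of 1.38 at the transition state and C6-C4 with a bond order of 1.39. Over the whole ring, the four forming and breaking bonds have made 57% of their change in bond order on average. As a measure of how evenly the changes are shared, the calculation gives a synchronicity of 0.96 at the transition state. The charges around the ring include O7 with a charge of -0.44 e at the transition state, C8 with a charge of 0.29 e and H5 with a charge of 0.10 e.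

With the geometry in hand, the question is how high this saddle point stands. One convention applies throughout: unless something else is named, an energy here is an electronic energy at B3LYP-D3/TZVP in the gas phase, and a barrier is counted from the reactant as the data set optimised it on its own. The energies are the RGD1 data set's own, at B3LYP-D3/TZVP; the set assigned the saddle point to this reaction with a trained classifier and reports no path followed from it at a DFT level; bond orders and charges are ours, at B3LYP-D3(BJ)/def2-SVP on the data set's geometries. For the fragmentation the calculation gives an 89.4 kcal/mol barrier in electronic energy at B3LYP-D3/TZVP in the gas phase (above the reactant as the data set optimised it on its own). For the three products against the reactant it gives a reaction energy of 39.8 kcal/mol in electronic energy at B3LYP-D3/TZVP in the gas phase (between the molecules of the two sides, each as the data set optimised it on its own). At this level, and counted this way, the two sides lie further apart in energy than the forecaster expected. For the back reaction, in which three molecules come together into one, it gives a reverse barrier of 49.6 kcal/mol in electronic energy at B3LYP-D3/TZVP in the gas phase (above the separate products, each as the data set optimised it on its own).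

That leaves the four guesses, taken one at a time. On the height of the climb, the blind forecast of 58.0 kcal/mol for the barrier in electronic energy at B3LYP-D3/TZVP in the gas phase (above the reactant as the data set optimised it on its own) came out 31.4 kcal/mol too low. On where the saddle point stands between the two sides, the blind forecast that the transition state would be central holds: the transition state is central. On the bond that gives up the hydrogen, the blind forecast of 1.38 Å for C5-H5 at the transition state came out 0.04 Å too long, which counts as a hit. On the ether bond, the forecast of 1.95 Å for C6-O7 came out 0.10 Å too short, which counts as a hit.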